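Problem. Take the step `CC1(C)[O:7][CH2:5]1>>CC1(C)[O+:7]=[C-:5]1.[H][H]`, in which a three-membered ring ether gives up both hydrogens of its methylene carbon as dihydrogen. How high is the barrier, and is the transition state early or late? The answer is wanted in this convention. The saddle point and the energies at B97-D3/def2-mSVP are those of the data set of Grambow, Pattanaik and Green: electronic energies in the gas phase, each side as the set optimised it, the molecules of a side together as one complex. The set checked that the motion of the imaginary mode fits the bonds that change and reports no path followed down from the saddle point. Bond orders (Wiberg, IAO basis) and IAO charges are ours, at B3LYP-D3(BJ)/def2-SVP on the set's geometries, as is any energy named at that level.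

Solution. Read the structures. In the reactant C5 sits in the ring, bonded to O7, and carries H5a and H5b. In the products C5 has neither hydrogen, and H5a and H5b are bonded to each other. So C5-H5a breaks, C5-H5b breaks and H5a-H5b forms. C5, H5a and H5b are the reacting atoms, and at the transition state they form a ring of three atoms.

Do the two hydrogens sit at equal distances from C5 at the saddle point? In the optimised structure C5-H5a at the transition state, 1.76 Å, is longer than C5-H5b, 1.15 Å. How close are the two hydrogens to each other? The same geometry has an H5a-H5b distance of 1.12 Å at the transition state, set against an H5a-H5b distance of 0.75 Å in the products' complex.

How far have the bonds changed in bond order? The analysis says that on average the three forming and breaking bonds stand at 26% of their change in bond order at the transition state. In position, the saddle point is early.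

What does the carbon-oxygen bond of the ring do? The calculation finds C5-O7 with a bond order of 1.15 at the transition state.

How high is the climb? The computed result is an 87.2 kcal/mol barrier above the reactant. What does the step cost overall? It comes with a reaction energy of 64.8 kcal/mol. For the way back there is a reverse barrier above the products' complex that comes to 22.3 kcal/mol.

In short: a barrier of 87.2 kcal/mol above the reactant at B97-D3/def2-mSVP; an early transition state.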